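What barrier, what lengths for the forming bonds and what kind of transition state belong to the step `Clc1cccc([N:5]=[N+:8]=[N-:9])c1.c1coc([C:3]#[CH:2])n1>>Clc1cccc(-[n:5]2[n:8][n:9][c:3](-c3ncco3)[cH:2]2)c1`? The forecaster could see the structures, the bonds that change, the level and the medium, and it could see no number of the calculation. The step drawn here, read from left to right, is a 1,3-dipolar cycloaddition of an azide to an alkyne. Partner A is `[N-:9]=[N+:8]=[N:5]c1cccc(Cl)c1`, which bears N5, N8 and N9, and partner B is `[CH:2]#[C:3]c1ncco1`, which bears C2 and C3.

In partner A the chlorophenyl ring stands on N5, N8 is the middle nitrogen and N9 is the terminal one. The chlorine stands meta to the azide on that ring. In partner B, C2 is the alkyne end that carries hydrogen and C3 carries the oxazole ring, joined through the ring carbon between oxygen and nitrogen. The bonds N5-C2 and N9-C3 form, so N5, N8, N9, C3 and C2 close a ring of five atoms. In the product the aryl ring stays on N5, the oxazole ring stays on C3 and C2 keeps its hydrogen.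

The forecaster reasoned that both partners were poorly activated. It argued that the azide and the alkyne would both have to bend out of linearity before they could bond, and that this bending would cost energy. The barrier was expected to come from this distortion. The forecaster reasoned that the oxazole at C3 would leave C2 the more nucleophilic end, so N5-C2 should be the shorter contact and N9-C3 the longer one. The forecaster judged that the fragments would already be strongly bent while both new bonds were still far from their final length, and it concluded that the transition state would sit in the middle of the path.

The partners alone come next, and for their frontier orbitals the gap from the HOMO of partner A to the LUMO of partner B at B3LYP-D3(BJ)/def2-SVP, 5.2 eV, and the gap from the HOMO of partner B to the LUMO of partner A at B3LYP-D3(BJ)/def2-SVP, 5.4 eV, are about the same. The question then moves to the saddle point, which the calculation locates with a single imaginary frequency of 385i cm-1, and the path runs in one stage. The optimised structure has an N5-C2 distance of 2.16 Å at the transition state, and the forecast of 2.18 Å for N5-C2 was 0.02 Å too long, which counts as a hit. Across the other forming bond it shows an N9-C3 distance of 2.23 Å; the forecast of 2.28 Å for N9-C3 was 0.05 Å too long, which counts as a hit. N9-C3 at the transition state, 2.23 Å, is longer than N5-C2, 2.16 Å. The finished ring has an N5-C2 distance of 1.36 Å at the product end of the path and an N9-C3 distance of 1.37 Å.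

Distances are one measure of progress, and bond orders are another. By bond order is meant the Wiberg bond order in the IAO basis, by charge the IAO charge, at B3LYP-D3(BJ)/def2-SVP. The two forming bonds show a bond order of 0.29 for N5-C2 at the transition state and a bond order of 0.27 for N9-C3. The bonds already present in the partners show a bond order of 1.41 for N5-N8, a bond order of 2.16 for N8-N9 and a bond order of 2.46 for C2-C3. Put as progress, N5-C2 stands at 23% of its change in bond order, and N9-C3 stands at 21% of its change in bond order. The two forming bonds have made 22% of their change in bond order on average. The blind forecast that the transition state would be central does not hold: this is an early transition state. In the motion across the saddle point, N5-C2 makes up 38% of the stretching of the two forming bonds in the imaginary mode, and N9-C3 makes up 62% of the stretching of the two forming bonds in the imaginary mode. Over the whole course of the step, along the path N5-C2 and N9-C3 change together, and N5-C2 and N9-C3 are about equally far along at the transition state.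

What remains is the height of the climb and the energy of the step. Here the level is ωB97M-V/def2-TZVP//B3LYP-D3(BJ)/def2-SVP in the gas phase, energies are told in electronic energy and a barrier is measured from the complex of the two partners, save where something else is named. The energy balance of the step comes to a -69.9 kcal/mol reaction energy at ωB97M-V/def2-TZVP//B3LYP-D3(BJ)/def2-SVP in the gas phase, in electronic energy, between the minima at the two ends of the path. Changing the medium is a separate matter: at B3LYP-D3(BJ)/def2-SVP, in electronic energy, the SMD (solvation model based on density) continuum model of acetonitrile in place of the gas phase moves the barrier, counted from the separated molecules, by 0.3 kcal/mol: the two values count as about the same. With the second solvent, at B3LYP-D3(BJ)/def2-SVP, in electronic energy, the SMD (solvation model based on density) continuum model of toluene in place of the gas phase moves the barrier, counted from the separated molecules, by 0.5 kcal/mol: the two values count as about the same. Level after level on the same structures (the saddle point and the minima on both sides, from B3LYP-D3(BJ)/def2-SVP), the barrier in electronic energy above the complex of the two partners in the gas phase reads 21.5 kcal/mol at B3LYP-D3(BJ)/def2-SVP, 22.9 kcal/mol at B3LYP-D3(BJ)/def2-TZVP, 26.3 kcal/mol at M06-2X/def2-TZVP, 21.5 kcal/mol at PBE0-D3(BJ)/def2-TZVP and 24.5 kcal/mol at ωB97M-V/def2-TZVP. The blind forecast of 25.0 kcal/mol for the barrier in electronic energy above the complex of the two partners at ωB97M-V/def2-TZVP//B3LYP-D3(BJ)/def2-SVP in the gas phase was 0.5 kcal/mol too high, which counts as a hit.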